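Which bonds have to be made and broken in `CC[C:8](/[CH:9]=[N:3]/c1ccc(C(=O)OC)cc1)=[N+:7]=[N-:2]>>CC[c:8]1[cH:9][n:3](-c2ccc(C(=O)OC)cc2)[n:2][n:7]1`? Read the labels and you find one new bond, N3-N2, and nothing drawn as breaking. N2 is the terminal nitrogen of the diazo unit on the left. It is joined to N7, and N7 to C8, the carbon that carries the ethyl group. C8 is joined to C9, the carbon with one hydrogen, and C9 is double-bonded to N3, the nitrogen that carries the benzene ring with its methyl ester. So the chain N2, N7, C8, C9, N3 has two free ends: join them and a five-membered ring closes. What about C9-C8, N3-C9, N7-C8 and N7-N2? Those atoms stay bonded on both sides of the arrow, and the right side draws them differently. The step drawn here, read from left to right, is a ring closure of an alpha-diazoimine to a 1,2,3-triazole.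

You have one saddle point for this closure. It and the minima on both sides were optimised at B3LYP-D3(BJ)/def2-SVP, and every other level here is a single point on those geometries. That leaves two questions open. How far does the barrier differ from level to level? And how high is it at each one? Unless the sentence names something else, read every energy as electronic energy at B3LYP-D3(BJ)/def2-SVP in the gas phase and every barrier as measured from the minimum at the reactant end of the path.

Take the differences now, one level at a time. For your first case, with B3LYP-D3(BJ)/def2-SVP as the reference, M06-2X/def2-TZVP//B3LYP-D3(BJ)/def2-SVP gives a barrier, counted from the minimum at the reactant end of the path, that is 4.4 kcal/mol higher, in electronic energy in the gas phase. Now a second case: with B3LYP-D3(BJ)/def2-SVP as the reference, PBE0-D3(BJ)/def2-TZVP//B3LYP-D3(BJ)/def2-SVP gives a barrier, counted from the minimum at the reactant end of the path, that is 1.3 kcal/mol higher, in electronic energy in the gas phase. On to the third, where with B3LYP-D3(BJ)/def2-SVP as the reference, ωB97M-V/def2-TZVP//B3LYP-D3(BJ)/def2-SVP gives a barrier, counted from the minimum at the reactant end of the path, that is 2.2 kcal/mol higher, in electronic energy in the gas phase. The remaining two levels share one functional and differ in basis set. Of these, with B3LYP-D3(BJ)/def2-SVP as the reference, ωB97X-D/6-311+G(d,p)//B3LYP-D3(BJ)/def2-SVP gives a barrier, counted from the minimum at the reactant end of the path, that is 2.3 kcal/mol higher, in electronic energy in the gas phase. For the other, with B3LYP-D3(BJ)/def2-SVP as the reference, ωB97X-D/def2-TZVP//B3LYP-D3(BJ)/def2-SVP gives a barrier, counted from the minimum at the reactant end of the path, that is 2.8 kcal/mol higher, in electronic energy in the gas phase.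

Now the barriers themselves, in the same order, with the level of the geometries at the head. Keeping the structures of the saddle point and of the minima on both sides as B3LYP-D3(BJ)/def2-SVP gave them, the barrier in electronic energy above the minimum at the reactant end of the path in the gas phase is 7.0 kcal/mol at B3LYP-D3(BJ)/def2-SVP, 11.4 kcal/mol at M06-2X/def2-TZVP, 8.3 kcal/mol at PBE0-D3(BJ)/def2-TZVP, 9.2 kcal/mol at ωB97M-V/def2-TZVP, 9.3 kcal/mol at ωB97X-D/6-311+G(d,p) and 9.8 kcal/mol at ωB97X-D/def2-TZVP.

What about the two ends of the path? The same structures carry the reaction energy as well. Start from a reaction energy of -19.8 kcal/mol between the minima at the two ends of the path, in electronic energy at B3LYP-D3(BJ)/def2-SVP in the gas phase. Your next entry is a reaction energy of -22.4 kcal/mol between the minima at the two ends of the path, in electronic energy at M06-2X/def2-TZVP//B3LYP-D3(BJ)/def2-SVP in the gas phase. Then comes a reaction energy of -24.1 kcal/mol between the minima at the two ends of the path, in electronic energy at PBE0-D3(BJ)/def2-TZVP//B3LYP-D3(BJ)/def2-SVP in the gas phase. After that you have a reaction energy of -24.8 kcal/mol between the minima at the two ends of the path, in electronic energy at ωB97M-V/def2-TZVP//B3LYP-D3(BJ)/def2-SVP in the gas phase. The pair with the shared functional gives a reaction energy of -23.5 kcal/mol between the minima at the two ends of the path, in electronic energy at ωB97X-D/6-311+G(d,p)//B3LYP-D3(BJ)/def2-SVP in the gas phase and a reaction energy of -23.4 kcal/mol between the minima at the two ends of the path, in electronic energy at ωB97X-D/def2-TZVP//B3LYP-D3(BJ)/def2-SVP in the gas phase.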